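`COC[C:6]([C:1](=[OH+])[CH:2]=[CH2:5])=[CH2:9]`

The question is how high the barrier to closing the C5-C9 bond in `[CH2:5]=[CH:2][C:1](=[OH+])[C:6](=[CH2:9])COC` lies and what its transition state looks like.

The forecaster could see the structures, the bonds that change, the level and the medium, and it could see no number of the calculation. In the drawn reactant, C1 carries the protonated oxygen and stands between two carbon-carbon double bonds. One of these joins C2 to the methylene end C5, and the other joins C6 to the methylene end C9. C6 also bears the methoxymethyl group. The product `COCC1=C(O)[CH+]CC1` holds a five-membered ring.

The forecaster thought the reactant an open cation spread over C5, C2, C1, C6 and C9, with the oxonium oxygen holding much of the positive charge. It reasoned that the closure would be an electrocyclic step giving a cyclic cation. It judged the methoxymethyl group to be weakly withdrawing by induction and expected it neither to speed nor to retard the closure greatly. The forecaster argued that the ether oxygen would fold back to the acidic oxonium proton in the lowest reactant minimum and that this contact would add somewhat to the barrier. It assumed that the unsubstituted ends would meet no obstruction in their approach and that no strong donor would be there to lower the barrier. The forecaster pictured the ends rotated partly out of plane at the saddle point, with the charge still spread over the open chain. It concluded that the geometry would be neither product-like nor reactant-like and that the transition state would lie centrally between the open and the cyclized cation.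

The new bond is the first thing to settle. The optimised saddle point has C5-C9 at 2.17 Å at the transition state. The forecast of 2.20 Å for C5-C9 came out 0.03 Å too long, which counts as a hit. The closed structure then has C5-C9 at 1.53 Å at the product end of the path.

Next comes the state of the bonds at the saddle point. The bond orders are of Wiberg's kind, in the IAO basis and the charges are IAO charges, at B3LYP-D3(BJ)/def2-SVP. The calculation shows a C5-C9 bond order of 0.41 at the transition state and a C5-C2 bond order of 1.45. In the same structure stand a C6-C9 bond order of 1.44 and a C2-C1 bond order of 1.35. C5-C9 stands at 38% of its change in bond order, and along the path the bonds change in one stage. The blind forecast that the transition state would be central does not hold: the saddle point is early.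

The two closing ends have charges of their own. One end carries -0.14 e on C5 at the reactant end of the path, then -0.16 e on C5 at the transition state. The other carries -0.15 e on C9 at the reactant end of the path, then -0.18 e on C9 at the transition state.

The energies remain. Unless something else is named, an energy here is an electronic energy at ωB97M-V/def2-TZVP on geometries from B3LYP-D3(BJ)/def2-SVP in the gas phase, and a barrier is counted from the reactant at its lowest located minimum. Between the two sides of the step the calculation has a -5.6 kcal/mol reaction energy in electronic energy between the separate, relaxed molecules of the two sides at ωB97M-V/def2-TZVP//B3LYP-D3(BJ)/def2-SVP in the gas phase. The closure itself faces a barrier of 25.3 kcal/mol in electronic energy above the reactant at its lowest located minimum at ωB97M-V/def2-TZVP//B3LYP-D3(BJ)/def2-SVP in the gas phase. The blind forecast of 15.0 kcal/mol for the barrier in electronic energy above the reactant at its lowest located minimum at ωB97M-V/def2-TZVP//B3LYP-D3(BJ)/def2-SVP in the gas phase came out 10.3 kcal/mol too low.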